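`COC(=O)c1ccc(/[CH:8]=[CH:7]/[CH2:9][B:4](Cl)Cl)cc1>>COC(=O)c1ccc([C@H:8]([CH:7]=[CH2:9])[B:4](Cl)Cl)cc1`

`N#CC/[CH:8]=[CH:7]/[CH2:9][B:4](Cl)Cl>>N#CC[C@H:8]([CH:7]=[CH2:9])[B:4](Cl)Cl`

The two reactions drawn here belong to one class: read from left to right, each is a 1,3-borotropic shift of an allylboron compound.

A single group separates the two structures: the group on C8, which is a para-substituted benzene ring in the 4-(methoxycarbonyl)phenyl member and a methylene carrying a cyano group in the cyanomethyl member. Each reactant is an allylboron compound with the same core. Its chain of three carbons runs from the methylene carbon C9 through C7 to C8, with a double bond between C7 and C8, and C9 carries the boron atom B4, which bears two chlorine atoms. In both reactions the B4-C9 bond breaks and the B4-C8 bond forms. The C7-C8 bond drops to a single bond, and the C9-C7 bond rises to a double bond. The changed group thus stands directly on an atom that gains a bond to boron. In the 4-(methoxycarbonyl)phenyl member, a ring carbon is bonded to C8 and the ester group stands at the para position of that ring. In the cyanomethyl member, a methylene carbon is bonded to C8 and the cyano group is attached to that methylene. Each product is again an allylboron compound: C8 carries hydrogen, B4 with its two chlorine atoms, the changed group and a vinyl group made of C7 and C9, whose terminal methylene is C9.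

Both members' barriers are counted from the reactant at its lowest located minimum; every barrier below is an electronic energy at B3LYP-D3(BJ)/def2-SVP; one set of geometries, from the gas phase, serves both media; gaps of 1.0 kcal/mol or less are left uncalled.

For the 4-(methoxycarbonyl)phenyl member the barrier in the gas phase is 26.1 kcal/mol, for the cyanomethyl member it is 24.7 kcal/mol, a gap of 1.4 kcal/mol with the cyanomethyl member as the lower.

In a conductor-like polarizable continuum model of acetonitrile, the 4-(methoxycarbonyl)phenyl member has a barrier of 23.3 kcal/mol and the cyanomethyl member one of 22.1 kcal/mol; the cyanomethyl member's is the lower by 1.2 kcal/mol.

With the change of medium the 4-(methoxycarbonyl)phenyl member's barrier moves by -2.8 kcal/mol and the cyanomethyl member's by -2.6 kcal/mol; the cyanomethyl member's barrier less the 4-(methoxycarbonyl)phenyl member's makes a gap of -1.4 kcal/mol before the change and of -1.2 kcal/mol after, a move of 0.2 kcal/mol.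

Among 130 counted pairs that 95 reactions of the class form, 2.6 kcal/mol is the median size of a barrier's move and 0.3 kcal/mol that of a gap's; eight of ten gaps move by 0.5 kcal/mol or less; among the 88 pairs with a called gap in the gas phase the order is the same in the conductor-like model of acetonitrile for 82, the other way round for none and too close to call for 6; this pair is among those counted.

Should a further pair of this class come up, take the gap in the gas phase as the estimate of the gap in the conductor-like model of acetonitrile, usually to within 0.5 kcal/mol; the barriers themselves move at least twice as far: 2.6 kcal/mol in the median against 0.3 kcal/mol; what is counted is what the change of medium does to a pair's gap, not the error of the continuum model.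

This pair's own move of the gap, 0.2 kcal/mol, lies within the 0.5 kcal/mol that covers eight cases of ten; the cyanomethyl member has the lower barrier in the gas phase and in the conductor-like model of acetonitrile alike: the order holds.

How often such an estimate holds was counted on some computed cases of the class; for further cases it may hold less often.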